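Problem: for the ring closure `C=[N:8]C(N)[CH:7]=[C:2]=[CH2:6]>>C=[N+:8]1[C@@H](N)[CH-:7][C:2]1=[CH2:6]`, treated at B3LYP-D3(BJ)/def2-SVP in the gas phase, give the barrier as electronic energy, counted from the minimum at the reactant end of the path, and the length of the forming bond at the transition state.

Solution. As drawn, the imine nitrogen N8 and the central allene carbon C2 are linked through the amino-bearing carbon and C7, so the new bond N8-C2 closes a ring of four atoms. In the product N8 carries a formal positive charge and C7 a formal negative one, while C6 stays outside the ring as a methylene end.

The forecaster reasoned that the barrier should be high: charges would have to be separated with no surroundings to steady them, the small ring would already weigh on the transition state, the allene would have to bend at its central carbon, and an imine nitrogen attacking an unactivated allene carbon should be a weak pairing. From an expected late transition state the forecaster judged that the forming bond should already be fairly short there, though still longer than the final single bond.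

On the energy, the blind forecast of 38.0 kcal/mol for the barrier in electronic energy above the minimum at the reactant end of the path came out 1.1 kcal/mol too low, which counts as a hit. On the geometry, the blind forecast of 1.95 Å for N8-C2 at the transition state came out 0.20 Å too long. At this level the transition state is late, and N8-C2 has come 60% of the way from its reactant to its product Wiberg bond order at the transition state.

To sum up, the barrier is 39.1 kcal/mol in electronic energy, counted from the reactant, at B3LYP-D3(BJ)/def2-SVP in the gas phase. At the saddle point N8-C2 is 1.75 Å.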